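Start with what sits on the reacting atoms in `Cl[C:2]([CH:7]=[CH2:5])=[CH2:1].O=[N+]([O-])/[CH:9]=[CH:6]/C(F)(F)F>>O=[N+]([O-])[C@@H:9]1[CH2:1][C:2](Cl)=[CH:7][CH2:5][C@H:6]1C(F)(F)F`. C2 carries the chlorine, and C1 is its methylene neighbour. C7 links C2 to the other end, C5. On the second molecule, C9 bears the nitro group and C6 bears the trifluoromethyl group. Which bonds have to change? C5-C6 and C1-C9 form, two new bonds that close a six-membered ring. C2-C1, C5-C7 and C6-C9 each drop to a single bond, and C7-C2 rises to a double bond.

As drawn, from left to right, this step is a Diels-Alder reaction.

What would you predict from these groups alone? The forecaster reasoned that the nitro and trifluoromethyl groups would strongly activate the alkene. It expected the chlorine to leave the barrier neither strongly raised nor strongly lowered. The forecaster also reasoned that the energy released would come from two pi bonds turning into two sigma bonds.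

So how high is the barrier? The setting, unless another is named: electronic energy, ωB97M-V/def2-TZVP//B3LYP-D3(BJ)/def2-SVP, the gas phase, with a barrier measured from the separated molecules. For this step the climb comes out as a 12.9 kcal/mol barrier at ωB97M-V/def2-TZVP//B3LYP-D3(BJ)/def2-SVP in the gas phase, in electronic energy, above the separated molecules. The blind forecast of 18.0 kcal/mol for the barrier in electronic energy above the separated molecules at ωB97M-V/def2-TZVP//B3LYP-D3(BJ)/def2-SVP in the gas phase came out 5.1 kcal/mol too high.

Now walk up the ladder of energies, keeping the same saddle point. The next rung is a 14.6 kcal/mol barrier at ωB97M-V/def2-TZVP//B3LYP-D3(BJ)/def2-SVP in the gas phase, in electronic energy with zero-point energy, above the separated molecules. After it you reach a 13.9 kcal/mol barrier at ωB97M-V/def2-TZVP//B3LYP-D3(BJ)/def2-SVP in the gas phase, in enthalpy, above the separated molecules.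

What is a free energy of activation? It is the gap between the transition state and the chosen starting point once every thermal term is counted at a fixed temperature and pressure.

On this rung you read a 28.6 kcal/mol barrier at ωB97M-V/def2-TZVP//B3LYP-D3(BJ)/def2-SVP in the gas phase, in free energy (harmonic, 1 atm), above the separated molecules. Treating the low modes separately gives a 29.1 kcal/mol barrier at ωB97M-V/def2-TZVP//B3LYP-D3(BJ)/def2-SVP in the gas phase, in free energy (low modes after Grimme, 1 atm), above the separated molecules. The change of standard state brings you to a 26.7 kcal/mol barrier at ωB97M-V/def2-TZVP//B3LYP-D3(BJ)/def2-SVP in the gas phase, in free energy (harmonic, 1 M), above the separated molecules. The final rung holds a 27.2 kcal/mol barrier at ωB97M-V/def2-TZVP//B3LYP-D3(BJ)/def2-SVP in the gas phase, in free energy (low modes after Grimme, 1 M), above the separated molecules.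

From where do you count? Up to now, every climb began at the separated molecules. Begin at the complex and you find a 17.2 kcal/mol barrier at ωB97M-V/def2-TZVP//B3LYP-D3(BJ)/def2-SVP in the gas phase, in electronic energy, above the complex of the two partners. The matching free-energy figure is a 20.0 kcal/mol barrier at ωB97M-V/def2-TZVP//B3LYP-D3(BJ)/def2-SVP in the gas phase, in free energy (low modes after Grimme, 1 atm), above the complex of the two partners. Counted from the complex of the two partners the barrier in electronic energy at B3LYP-D3(BJ)/def2-SVP in the gas phase is 6.4 kcal/mol higher than counted from the separated molecules. Keep basis-set superposition in mind: with a double-zeta basis, partners that sit close use each other's basis functions, so the complex and the saddle point both come out a few kcal/mol too low relative to the separated molecules.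

Where does the step lead? The smaller basis gives a -44.4 kcal/mol reaction energy at B3LYP-D3(BJ)/def2-SVP in the gas phase, in electronic energy, between the minima at the two ends of the path. The path has a -47.1 kcal/mol reaction energy at ωB97M-V/def2-TZVP//B3LYP-D3(BJ)/def2-SVP in the gas phase, in electronic energy, between the minima at the two ends of the path. The molecules have a -54.8 kcal/mol reaction energy at ωB97M-V/def2-TZVP//B3LYP-D3(BJ)/def2-SVP in the gas phase, in electronic energy, between the separate, relaxed molecules of the two sides. The blind forecast of -35.0 kcal/mol for the reaction energy in electronic energy between the separate, relaxed molecules of the two sides at ωB97M-V/def2-TZVP//B3LYP-D3(BJ)/def2-SVP in the gas phase came out 19.8 kcal/mol too high.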